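`C=[C:2]1[O:4][CH2:3][C@@H:7]1C`

Notes to self on the cleavage of a small cyclic ether. The ring in which everything happens has four atoms: C2, O4, C3 and C7. In the reactant `C=[C:2]1[O:4][CH2:3][C@@H:7]1C` these four are also the four-membered ring as drawn. C2 carries a methylene group outside the ring, joined by a double bond. C7 carries a methyl group and a hydrogen. C3 is a methylene unit between O4 and C7.

The products are `C=[C:2]=[CH:7]C` and `[O:4]=[CH2:3]`. Reading the two sides against each other gives the bond list. C7-C3 breaks. C2-O4 breaks. These two lie opposite each other in the ring, so cutting both splits the ring into two fragments. The other two ring bonds stay and change character. C7-C2 rises to a double bond, which puts C2 in the middle of two cumulated double bonds. C3-O4 rises to a double bond, which gives the carbonyl group of the small fragment.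

Questions I want answered while walking the path. Does the ring open in a single go, or is there a stop on the way? Where on the path does the transition state lie? How long are the two breaking bonds at the points I look at, and what bond order is left in them? How high is the barrier?

Conventions, so I do not mix things up when I come back to this: unless something else is named, an energy here is an electronic energy at B3LYP-D3(BJ)/def2-SVP in the gas phase, and a barrier is counted from the minimum at the reactant end of the path. Also, bond orders are Wiberg bond orders in the IAO basis and charges are IAO charges.

On the shape of the path, the path runs in one stage. That settles the question about a stop on the way.

Now the walk, starting from the reactant end. The thing to look at is the pair of opposite ring bonds, their lengths and their bond orders, and the energy that goes with them. Taking a point in the middle of the stretch, at 50% of the stretch of the path in which the bonds change the electronic energy at B3LYP-D3(BJ)/def2-SVP in the gas phase is 69.7 kcal/mol above the minimum at the reactant end of the path, with C7-C3 at 1.94 Å (bond order 0.70), C2-O4 at 1.90 Å (0.62).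

Next thing to locate is the top of the path. According to the calculation, the transition state lies at 65% of the stretch of the path in which the bonds change. As for how to class it, judged by how far the bond changes have come, the transition state is late.

For each breaking bond there is also a marker of its own progress. For the carbon-carbon bond, C7-C3 reaches half of its change at 60% of the stretch of the path in which the bonds change. For the carbon-oxygen bond, C2-O4 reaches half of its change at 55% of that stretch.

Then the height. The path's own top corresponds to a barrier in electronic energy above the minimum at the reactant end of the path at B3LYP-D3(BJ)/def2-SVP in the gas phase that comes to 79.1 kcal/mol. A single-point energy on the same geometries yields a barrier in electronic energy above the minimum at the reactant end of the path at ωB97M-V/def2-TZVP//B3LYP-D3(BJ)/def2-SVP in the gas phase that comes to 81.7 kcal/mol.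

What remains is the product end. What is left to check there is how much bond order the two fragments still share across the former ring, how long the two gaps are, and where the energy stands. Close to the end of the stretch, at 99% of the stretch of the path in which the bonds change the electronic energy at B3LYP-D3(BJ)/def2-SVP in the gas phase is 54.5 kcal/mol above the minimum at the reactant end of the path, with C7-C3 at 2.29 Å (bond order 0.08), C2-O4 at 2.32 Å (0.04).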